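Groups on the reacting atoms, straight off the drawing: `[O:7]=[CH2:8].CC(N)[C:3](N)([OH:6])[CH2:4]C>>C[CH2:4][CH2:8][OH:7].CC(N)[C:3](N)=[O:6]`. The molecule on the right of the plus sign is a hemiaminal: C3 bears four groups, namely a hydroxyl group made of O6 and H6, an amino group, a neighbouring carbon that carries its own amino group and a methyl group, and the methylene carbon C4. C4 bears two hydrogens and a methyl group, which makes an ethyl group on C3. The other molecule is formaldehyde: O7 is double-bonded to C8, and C8 bears two hydrogens. All four species are neutral as drawn. In this step, as in every member of its class, a carbon-carbon bond forms, a hydrogen-oxygen bond forms, a carbon-carbon bond breaks, a hydrogen-oxygen bond breaks, a carbon-oxygen single bond becomes a double bond and a carbon-oxygen double bond becomes a single bond; the members are steps that start from two molecules, all from a public data set and recomputed here. In the steps of one class the same bonds change and the same ones share an atom; the members have at most 10 non-hydrogen atoms. Now the labels. C3-C4 breaks and C8-C4 forms. O6-H6 breaks and O7-H6 forms. C3-O6 rises to a double bond, and C8-O7 drops to a single bond. At the saddle point the reacting atoms form a ring of six atoms, running C3, C4, C8, O7, H6, O6. One product is an alcohol with a chain of three carbons: its new bonds are C8-C4 and O7-H6, and C8 now bears the hydroxyl group, two hydrogens and the ethyl carbon C4. The other product is an amide: C3 now bears three groups, the doubly bonded O6, the amino group and the carbon with the amino and methyl groups. Measured from the separated molecules, the two barriers share one level, B3LYP-D3(BJ)/def2-SVP, which also gave geometries and harmonic frequencies; each gas counts as ideal, 1 atm, 298.15 K; in this class two molecules meet at the saddle point. To reach a free energy of activation the electronic barrier is corrected for zero-point energy, for thermal enthalpy and, through minus the temperature times its change, for entropy. In electronic energy the barrier is 51.3 kcal/mol, in free energy 62.4 kcal/mol: this step's correction comes to +11.1 kcal/mol. Taken alone the entropy term amounts to +11.5 kcal/mol; joining two freely moving molecules into one unit at the saddle point trades translation and rotation for vibration. 109 steps of the class are counted: their median correction is +10.8 kcal/mol, and four of five run from +9.4 kcal/mol to +12.7 kcal/mol; this step's correction lies inside that range. To estimate a further step of this class, add 10.8 kcal/mol to its electronic barrier and expect to be within 1.9 kcal/mol, as for at least four in five counted steps. 51.3 kcal/mol plus 10.8 kcal/mol makes 62.1 kcal/mol; computed: 62.4 kcal/mol; the gap, 0.3 kcal/mol, lies inside the margin. With the geometries unchanged, a better level, ωB97M-V/def2-TZVP, gives this step an electronic barrier of 61.5 kcal/mol.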